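What does this ring with two neighbouring carbonyl groups do in this step, and how high is the barrier?

Let us start from the drawing: `FC(F)[C:4]1=[C:5](Cl)[C:1](=[O:6])[C:9](=[O:10])[O:7]1>>[O+:10]#[C-:9].FC(F)[C:4](=[O:7])[C:5](Cl)=[C:1]=[O:6]`. On the left stands `[O:10]=[C:9]1[O:7][C:4](C(F)F)=[C:5](Cl)[C:1]1=[O:6]`, a five-membered ring with one oxygen atom in it. Walk round it by the labels. C4 carries the difluoromethyl group and is double-bonded to C5, which carries the chlorine atom. C5 is joined to C1, a ketone carbon with O6 on it. C1 is joined to C9, a second carbonyl carbon with O10 on it, and C9 closes the ring through O7 back to C4. So C9 has two ring neighbours, O7 and C1, plus its own oxygen O10.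

Now look at the right-hand side. `[C-:9]#[O+:10]` is carbon monoxide, made of C9 and O10 and nothing else. Every other heavy atom ends up in `[O:6]=[C:1]=[C:5](Cl)[C:4](=[O:7])C(F)F`. For C9 to leave, O7-C9 and C9-C1 must both break in the same step, and no new bond forms anywhere. The ring is gone, and an open chain remains.

Follow that chain along its atoms. O7 stays on C4, and O7-C4 rises to a double bond, so C4 is now a ketone carbon carrying the difluoromethyl group. C5-C4 drops to a single bond. C1-C5 rises to a double bond, and with O6 still on C1, the atoms C5, C1 and O6 form a ketene with the chlorine atom on C5. C9-O10 rises to the triple bond of the small fragment.

How high is the pass on this path?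

Energies are electronic, at B3LYP-D3(BJ)/def2-SVP; the barrier is counted from the minimum at the reactant end of the path; each number in a solvent rests on single points at the gas-phase geometries and is set against the gas phase; 0.5 kcal/mol or less counts as about the same. The calculation finds a barrier of 28.0 kcal/mol in the gas phase for the loss of C9 and O10 from the ring. The saddle point on this path joins the ring on the left to the two fragments on the right. In the conductor-like model acetonitrile raises the barrier by 2.6 kcal/mol and toluene raises it by 1.4 kcal/mol. In SMD acetonitrile raises the barrier by 4.1 kcal/mol and toluene raises it by 2.4 kcal/mol. The two continuum models part most for acetonitrile: SMD gives a barrier 1.5 kcal/mol higher than the conductor-like model. By charge is meant the IAO charge. The labelled atoms are the ring atoms C1, C4, C5, C9 and O7 with the carbonyl oxygens O6 and O10, and at them O7-C9 and C9-C1 break, O7-C4 and C1-C5 rise to double bonds, C5-C4 drops to a single bond and C9-O10 rises to a triple bond. At the transition state the labelled atoms bear about as much charge, signs aside, as at the reactant end of the path. In every 100 steps computed alike whose labelled atoms bear about as much charge, signs aside, at the transition state, acetonitrile in the conductor-like model lowers the barrier in 47, raises it in 18 and leaves it about the same in 35: this step belongs to the 18 with the higher barrier; in SMD acetonitrile raises this step's barrier.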